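`C[N:3]=[N+:5]=[N-:9].Clc1cccc([C:7]#[CH:6])c1`

The ring of atoms in which the bonds change is N3, N5, N9, C7 and C6, five atoms, and the drawing to read it from is this one: `C[N:3]=[N+:5]=[N-:9].Clc1cccc([C:7]#[CH:6])c1>>C[n:3]1[n:5][n:9][c:7](-c2cccc(Cl)c2)[cH:6]1`. The step drawn here, read from left to right, is a 1,3-dipolar cycloaddition of an azide to an alkyne.

Left side, two molecules. The azide is methyl azide, a chain of three nitrogens: N3 carries the methyl group, N5 in the middle has the formal plus charge, and N9 at the end has the formal minus charge. The alkyne is a terminal one: C6 carries the hydrogen, and C7 carries a benzene ring with a chlorine meta to the alkyne. Right side, one molecule: a triazole with no formal charge on N5 or N9.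

Note to self on the pairing, the part that is easy to get backwards: N3-C6 forms and N9-C7 forms. Those are the two new bonds, and they close the ring. The methyl-bearing nitrogen is joined to the hydrogen-bearing carbon, and the end nitrogen to the aryl-bearing carbon.

No bond is gone outright. C6-C7, the triple bond of the alkyne, and N3-N5 and N5-N9, both drawn double in the azide, all reappear on the right as bonds of the triazole ring.

The class is one in which two molecules become one; the level is B3LYP-D3(BJ)/def2-SVP in the gas phase, for geometries and harmonic frequencies too; a reaction energy here is the product side's energy less the reactant side's, taken between the separate, relaxed molecules of the two sides; 298.15 K, every species an ideal gas at 1 atm. For this step the calculation gives a reaction energy of -76.5 kcal/mol in electronic energy and of -58.3 kcal/mol in free energy: its correction is +18.2 kcal/mol. Two molecules end as one, so free motion has turned into vibration: the entropy term alone comes to +14.5 kcal/mol; beside the entropy term stands +3.7 kcal/mol of zero-point energy and thermal enthalpy. Over all 22,021 computed steps in which two molecules become one, whatever their class, none larger than 28 non-hydrogen atoms, the median of the corrections is +18.1 kcal/mol and four in five fall between +16.1 kcal/mol and +19.7 kcal/mol; for a similar step of a class not counted here: add 18.1 kcal/mol to its electronic reaction energy; margin 2.0 kcal/mol. That count is mostly of cycloadditions, though, and a whole class of any kind can lie outside its margin, often at about 15 kcal/mol. +18.3 kcal/mol is the median correction of 427 counted steps of this one class; four in five of them lie from +16.9 kcal/mol to +19.8 kcal/mol; this step lies inside that range. The class's rule gives a further step's reaction energy in free energy as its electronic reaction energy plus 18.3 kcal/mol, give or take 1.5 kcal/mol, as far as that range reaches from the median; the margins told here describe the correction's spread, not the reaction energy's accuracy. For this step the count of molecules alone leads to -58.4 kcal/mol, the calculation to -58.3 kcal/mol: a gap of 0.1 kcal/mol, inside the count's margin of 2.0 kcal/mol. With the class known, -76.5 kcal/mol plus 18.3 kcal/mol comes to -58.2 kcal/mol, which leaves 0.1 kcal/mol to the computed -58.3 kcal/mol, inside the class's margin of 1.5 kcal/mol; on this step neither rule is the closer.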